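`CCOC(=O)[C@H](C)[c:2]1[n:9][s:8][c:1](=O)[o:5]1>>CCOC(=O)[C@H](C)[C:2]#[N+:9][S-:8].O=[C:1]=[O:5]`

`COC(OC)[C@H](C)[c:2]1[n:9][s:8][c:1](=O)[o:5]1>>COC(OC)[C@H](C)[C:2]#[N+:9][S-:8].O=[C:1]=[O:5]`

As drawn, from left to right, either reaction is a loss of carbon dioxide from a 1,3,4-oxathiazol-2-one to a nitrile sulfide.

The ring and the bonds that change are the same in both reactions. The ethoxycarbonyl member and the dimethoxymethyl member each start from a five-membered heterocycle that holds one carbonyl group. Around the ring, C1 carries the exocyclic carbonyl oxygen and is bonded to O5 and S8; S8 is bonded to N9, N9 to C2, and C2 to O5. In both reactions C2-O5 and S8-C1 break, and no bond forms between atoms that were apart. C2-N9 rises to a triple bond, and C1-O5 rises to a double bond. Outside the ring, C2 bears a stereocentre that carries a hydrogen, a methyl group and the one group that is changed. In the ethoxycarbonyl member this group is an ester group, joined through its carbonyl carbon; in the dimethoxymethyl member it is a carbon bearing a hydrogen and two methoxy groups. The changed group therefore sits one carbon away from C2, on the atom next to the ring, and its own bonds stay as drawn. The products of each reaction are carbon dioxide, made of C1, O5 and the carbonyl oxygen, and a nitrile sulfide, with a positive formal charge on N9 and a negative one on S8.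

For either member a barrier is the height above the reactant at its lowest located minimum; at 1.0 kcal/mol or less a gap counts as too close to call; no structure is optimised anew for the other kind of energy: geometries and harmonic frequencies are those of B3LYP-D3(BJ)/def2-SVP; the numbers compared are barriers at B3LYP-D3(BJ)/def2-SVP in the gas phase; a free energy here means 298.15 K and an ideal gas at 1 atm for every molecule. For the ethoxycarbonyl member the barrier in electronic energy is 32.7 kcal/mol, for the dimethoxymethyl member it is 31.0 kcal/mol: the two lie 1.7 kcal/mol apart, and the dimethoxymethyl member has the lower barrier. The ethoxycarbonyl member comes to a barrier of 30.0 kcal/mol in free energy, the dimethoxymethyl member to one of 28.4 kcal/mol, a gap of 1.6 kcal/mol with the dimethoxymethyl member as the lower. From electronic energy to free energy the ethoxycarbonyl member's barrier moves by -2.7 kcal/mol and the dimethoxymethyl member's by -2.6 kcal/mol; with its sign, as the dimethoxymethyl member's barrier less the ethoxycarbonyl member's, the gap reads -1.7 kcal/mol and then -1.6 kcal/mol: a move of 0.1 kcal/mol. Over 189 counted pairs, made of 157 reactions of this class, a gap moves by 0.2 kcal/mol in the median where a barrier moves by 3.3 kcal/mol (sizes alone), and by 0.5 kcal/mol or less in eight pairs of ten; 73 of the pairs have a gap that is called in electronic energy: in free energy the order is kept in 64 of these, turned round in none and too close to call in 9; this pair is among those counted. Where a further pair of the class comes in, the gap in electronic energy stands for the gap in free energy, give or take 0.5 kcal/mol in eight cases of ten; against a gap's 0.2 kcal/mol, a barrier's own median move is 3.3 kcal/mol: twice as much or more; none of these numbers says how accurate the harmonic treatment is. With 0.1 kcal/mol, the move of this pair's gap lies within the 0.5 kcal/mol that eight of ten keep; and the order stands: the lower barrier is the dimethoxymethyl member's in electronic energy and in free energy.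

How often such an estimate holds was counted on some computed cases of the class; for further cases it may hold less often.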